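In the reactant `C[C:4]([C:6](=[O:8])[NH2:7])=[C:1](O)O` the central carbon C4 carries a methyl group, the amide carbon C6 and the carbon C1, which bears two hydroxyl groups. C6 holds the oxygen O8 and the amino nitrogen N7. In the product `C[C:4](=[C:6]=[O:8])[C:1](O)(O)[NH2:7]` the amino group sits on C1 beside the two hydroxyl groups, and C6 keeps only C4 and O8 as neighbours. Two bonds change as drawn: C1-N7 forms and C6-N7 breaks. The double bond C1-C4 drops to a single bond, while C6-C4 rises to a double bond. The reacting atoms C1, C4, C6 and N7 make up a ring of four atoms at the transition state.

From the structures alone, the forecaster reasoned that the amino group would have to migrate through this four-membered arrangement with no outside help. It reasoned that the stabilization of the amide would be given up and that the ketene product would be costly, so the barrier was expected to be accordingly great. The forecaster judged the reaction to be uphill and therefore expected a late transition state. The forecaster thought that C1 would be a poor target for the nitrogen lone pair, so the loosening of C6-N7 was expected to come before the closing of C1-N7. The forecaster pictured a single saddle point, and the path was expected to run in one stage.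

Two conventions are needed for following the path. For the energies, what follows is electronic energy at B3LYP-D3(BJ)/def2-SVP in the gas phase wherever nothing else is named, with each barrier counted from the minimum at the reactant end of the path. For the bonds, bond orders are Wiberg bond orders in the IAO basis.

The place to look at the start is the nitrogen and its distances to the two carbons between which it moves. The calculation gives the following position: 1% into the stretch of the path in which the bonds change, the electronic energy at B3LYP-D3(BJ)/def2-SVP in the gas phase stands at 41.3 kcal/mol above the minimum at the reactant end of the path; C1-N7 is 2.41 Å long (bond order 0.09), C6-N7 is 1.46 Å long (0.97). How high does the path go from this point? At its top the calculation gives a barrier of 49.0 kcal/mol in electronic energy above the minimum at the reactant end of the path at B3LYP-D3(BJ)/def2-SVP in the gas phase. The same geometries give a barrier of 46.7 kcal/mol in electronic energy above the minimum at the reactant end of the path at ωB97M-V/def2-TZVP//B3LYP-D3(BJ)/def2-SVP in the gas phase. On the height, the blind forecast of 50.0 kcal/mol for the barrier in electronic energy above the minimum at the reactant end of the path at B3LYP-D3(BJ)/def2-SVP in the gas phase came out 1.0 kcal/mol too high, which counts as a hit.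

Where on the path does this top lie? By the calculation, the transition state lies at 32% of the stretch of the path in which the bonds change. On the position, the blind forecast that the transition state would be late does not hold: judged by how far the bond changes have come, the transition state is early.

Beyond the top, the thing to look at is again the pair of distances from N7, now in the middle of the stretch. There, 50% into the stretch of the path in which the bonds change, the electronic energy at B3LYP-D3(BJ)/def2-SVP in the gas phase stands at 44.7 kcal/mol above the minimum at the reactant end of the path; C1-N7 is 1.69 Å long (bond order 0.71), C6-N7 is 1.63 Å long (0.68).

Which of the two bonds to nitrogen changes ahead of the other? The calculation locates each change on the path: C1-N7 is half changed at 37% of the stretch of the path in which the bonds change, and C6-N7 is half changed at 62% of that stretch. On the sequence, the blind forecast that C6-N7 would change before C1-N7 along the path does not hold: along the path C6-N7 lags behind C1-N7.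

The remaining question is how many stages the path has. On that count, the forecast that the path would run in one stage holds: the path runs in one stage.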